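Bonds to make and break, by atom label, come straight off the drawn reaction: `CCOC(=O)/[CH:4]=[CH:9]/[CH:1]=[CH:3]\[CH:8]=[CH2:7]>>CCOC(=O)[C@@H:4]1[CH2:7][CH:8]=[CH:3][CH:1]=[CH:9]1`. As drawn, from left to right, this step is a 6 pi electrocyclic ring closure. The list, then. C7-C4 forms, a new bond joining the two ends of the chain, and it is the one new bond of the step. Nothing breaks outright, and no hydrogen moves. The other five changes are changes of order along the chain: C7-C8 drops to a single bond, C3-C1 drops to a single bond, and C9-C4 drops to a single bond, while C8-C3 rises to a double bond and C1-C9 rises to a double bond.

Now what carries those atoms. The reactant is an ethyl ester on an open chain of six labelled carbons. Its double bonds lie between C4 and C9, between C1 and C3, and between C8 and C7; single bonds link C9 to C1 and C3 to C8. The middle double bond is drawn cis, with C9 and C8 on the same side of it, and the one between C4 and C9 is drawn trans. C4 is one reacting end: it bears the ester group, through the carbonyl carbon, and one hydrogen. C7 is the other: a bare methylene end with two hydrogens. C9, C1, C3 and C8 each bear one hydrogen. No bond of the ester group changes.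

The product is a cyclohexadiene, a six-membered carbon ring closed by the new bond. C4 is now a ring carbon bearing the ester group and one hydrogen, drawn as a stereocentre, and C7 is a ring methylene.

Gas phase, electronic energies, barriers from the reactant at its lowest located minimum; the geometries come from B3LYP-D3(BJ)/def2-SVP. This step's barrier reads 30.6 kcal/mol at M06-2X/def2-TZVP and 30.2 kcal/mol at ωB97M-V/def2-TZVP, a move by -0.4 kcal/mol. The 171 steps of its class computed alike show -0.4 kcal/mol in the median for that change, eight of ten between -1.0 kcal/mol and +0.2 kcal/mol: this step lies inside that span. A small median move, -0.4 kcal/mol: on a next step of this class computed alike allow for 0.6 kcal/mol around the barrier at M06-2X/def2-TZVP with the median added: so near the sum came to the barrier at ωB97M-V/def2-TZVP in eight of ten or more of these steps. Tried on this step: 30.2 kcal/mol expected, 30.2 kcal/mol found at ωB97M-V/def2-TZVP: off by 0.0 kcal/mol, inside the allowance.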